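Note to self: read the drawing before touching any number. The reaction as drawn is `c1coc([C:8]([O:7][CH2:6][CH:5]=[CH2:4])=[S:3])n1>>c1coc([C:8](=[O:7])[S:3][CH2:4][CH:5]=[CH2:6])n1`, and the groups on the reacting atoms come straight off it. C8 has three partners: S3 by a double bond, O7 by a single bond, and a carbon of a ring. That ring is an oxazole, five atoms with one oxygen and one nitrogen, and the ring carbon attached to C8 lies between those two heteroatoms. O7 carries the allyl chain through C6, a methylene carbon. C5 is the middle carbon of the chain, with one hydrogen, and C4 is the methylene end, joined to C5 by the double bond. C4, C5 and C6 carry only hydrogens beyond the chain itself. S3 has C8 as its one bonded neighbour. Without labels, the starting material is `C=CCOC(=S)c1ncco1` and the product is `C=CCSC(=O)c1ncco1`.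

As drawn, from left to right, this step is a concerted [3,3] rearrangement of an O-allylic thiono compound to the S-allylic thiolo compound.

Now the account, atom by atom. S3-C4 forms: the thiocarbonyl sulfur bonds to the methylene end of the allyl chain. O7-C6 breaks: the oxygen and the methylene carbon part. Those are the two bonds that the drawing makes and unmakes: the first joins the two ends of the six-atom stretch S3, C8, O7, C6, C5, C4, and the second sits in its middle. The drawn bonds between them change as well. C8-O7 rises to a double bond, and S3-C8 drops to a single bond. C6-C5 rises to a double bond, and C5-C4 drops to a single bond. The allyl chain therefore ends up attached through its opposite end: C4, the methylene end in the reactant, is now the carbon on S3, and C6, once on oxygen, is the new methylene end. In the product C8 bears O7 by a double bond, S3 by a single bond, and still the same ring carbon. The oxazole ring keeps all its bonds as drawn on both sides. At the saddle point S3, C8, O7, C6, C5 and C4 form a ring of six atoms with a boat shape: they lie roughly as in the boat form of cyclohexane.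

Counted from the minimum at the reactant end of the path, the energies are electronic, at B3LYP-D3(BJ)/def2-SVP in the gas phase; how far a bond has come is measured by the share made of its change in Wiberg bond order from end to end of the path. 27.2 kcal/mol is the barrier, -10.5 kcal/mol the reaction energy. The saddle point has S3-C4 at 2.55 Å (bond order 0.32) and O7-C6 at 1.90 Å (bond order 0.42). There the two forming and breaking bonds have come 43% of their way on the mean; in its class, 205 steps computed alike, the median is 42% and eight of ten lie between 40% and 44%: this step lies at the upper edge of that span, within a point of its end. Up to a reaction energy of -11.7 kcal/mol, their median, these steps make up the more downhill half, with saddle points at a median of 41%; the other half at 43%: 2 points apart, the more downhill half the less far along, but step by step the tie is weak (a correlation of +0.47 between reaction energy and progress; under +0.50): in this class the two halves do not part clearly; this step is of the less downhill half. Over 167 classes computed alike the classes' saddle points lie at a median of 26% in the most downhill third of the classes, by their median reaction energies (-107.9 kcal/mol to -35.0 kcal/mol), of 39% in the middle third and of 51% in the third at the uphill end (-7.8 kcal/mol to +38.4 kcal/mol); this step's class, at -11.7 kcal/mol, stands in the middle third; for related steps textbooks know this direction, the more downhill the earlier the saddle point, as the Hammond postulate. Of every 100 steps of this step's class 0 have the bond in S3-C4's place further along at the saddle point, 77 the one in O7-C6's place, and in 23 the two are level or no call can be made; in this step O7-C6 is the further along. In this step's class the bonds have come within 2 points of the class's median in eight of ten or more of the steps: so much to allow for on a next step of the class.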